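I have an unsaturated ketone and cyclobutene here: which bonds change between them, and how high is the barrier?

Start with what sits at the reacting atoms in the drawing: `C[C:1](=[CH2:9])[C:2](C)=[O:8].C1C[CH:4]=[CH:5]1>>C[C:1]1=[C:2](C)[O:8][C@@H:4]2CC[C@@H:5]2[CH2:9]1`.

The step drawn here, read from left to right, is a hetero-Diels-Alder reaction of a heterodiene with an alkene.

On the left stands the ketone. Its carbonyl carbon C2 carries a methyl group and is double-bonded to O8. Next to C2 lies C1, which carries a second methyl group and is double-bonded to C9, a methylene end with two hydrogens. The chain O8, C2, C1, C9 thus runs double bond, single bond, double bond, with O8 and C9 as its two ends.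

The other molecule is cyclobutene, a ring of four carbons. Its double bond joins C4 and C5. Each of these carries one hydrogen and one ring methylene group, the two methylene groups are bonded to each other, and no substituent sits on either alkene carbon.

Two bonds form in this step: C9-C5 joins the methylene end of the ketone to one alkene carbon, and O8-C4 joins the oxygen to the other. C5-C4 drops to a single bond. C9-C1 drops to a single bond, C2-O8 drops to a single bond, and C1-C2 rises to a double bond. At the saddle point the reacting atoms C1, C2, O8, C4, C5 and C9 form a ring of six atoms, and the transition state is exo.

The product holds a new ring of six atoms with one oxygen in it, fused through C4 and C5 to the four-membered ring of cyclobutene. C4 now bears O8 and C5 bears C9, each with its hydrogen; C1 and C2 keep their methyl groups.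

Gas phase, electronic energies, barriers from the separated molecules; the geometries come from B3LYP-D3(BJ)/def2-SVP.

-7.0 kcal/mol: by so much this step's barrier moves from B3LYP/def2-SVP, 24.2 kcal/mol, to B3LYP-D3(BJ)/def2-SVP, 17.2 kcal/mol.

In its class, 153 steps computed alike, the same change comes to -7.4 kcal/mol in the median and to between -8.5 kcal/mol and -6.5 kcal/mol in eight of ten: this step lies inside that span.

What to allow for on a next step of this class computed alike: 1.1 kcal/mol around the barrier at B3LYP/def2-SVP with the class's median added, as in eight of ten or more of these steps.

For this step the sum is 16.8 kcal/mol and the barrier at B3LYP-D3(BJ)/def2-SVP 17.2 kcal/mol: 0.4 kcal/mol apart, within the allowance.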